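The azide `Clc1ccc([N:1]=[N+:5]=[N-:7])cc1` carries a chlorophenyl ring on N1, has N5 as its central nitrogen and ends in the free terminal nitrogen N7. The alkene `CN(C)[CH:2]=[CH2:8]` carries a dimethylamino group on C2, and C8 is a bare methylene end. The step as drawn is `Clc1ccc([N:1]=[N+:5]=[N-:7])cc1.CN(C)[CH:2]=[CH2:8]>>CN(C)[C@@H:2]1[N:7]=[N:5][N:1](c2ccc(Cl)cc2)[CH2:8]1`. Two bonds form, N1-C8 and N7-C2, while C8-C2 drops to a single bond and N1-N5 drops to a single bond as well. The product ring holds five atoms: N1, N5, N7, C2 and C8. At the transition state the reacting atoms form a ring of five atoms. As drawn, from left to right, this step is a 1,3-dipolar cycloaddition of an azide to an alkene.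

The forecaster reasoned that the dimethylamino group on C2 would push electron density onto C8. The forecaster mistook N1 for the electrophilic end, which in an azide is the terminal nitrogen, here N7. The forecaster thought that the chloro substituent would lower the acceptor orbital of the azide and help the enamine engage it. On the forecaster's reasoning, this pairing should bring the barrier below that of an unactivated alkene with an azide. For the energy of reaction, the forecaster reasoned that trading two pi bonds for two sigma bonds would release energy. The lost conjugation of the enamine should temper that release. The match of the two partners should do little to change it.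

How high is the saddle point? Energies are given in electronic energy at ωB97M-V/def2-TZVP//B3LYP-D3(BJ)/def2-SVP in the gas phase and a barrier is counted from the separated molecules, unless something else is named. For this step the calculation finds a barrier that comes to 22.6 kcal/mol above the separated molecules, in electronic energy at ωB97M-V/def2-TZVP//B3LYP-D3(BJ)/def2-SVP in the gas phase. The blind forecast of 13.0 kcal/mol for the barrier in electronic energy above the separated molecules at ωB97M-V/def2-TZVP//B3LYP-D3(BJ)/def2-SVP in the gas phase came out 9.6 kcal/mol too low.

What becomes of that barrier as the kind of energy changes? The zero-point term brings a barrier that comes to 23.5 kcal/mol above the separated molecules, in electronic energy with zero-point energy at ωB97M-V/def2-TZVP//B3LYP-D3(BJ)/def2-SVP in the gas phase. Enthalpy brings a barrier that comes to 23.1 kcal/mol above the separated molecules, in enthalpy at ωB97M-V/def2-TZVP//B3LYP-D3(BJ)/def2-SVP in the gas phase. The harmonic free energy shows a barrier that comes to 35.9 kcal/mol above the separated molecules, in free energy (harmonic, 1 atm) at ωB97M-V/def2-TZVP//B3LYP-D3(BJ)/def2-SVP in the gas phase. Treating the low modes after Grimme yields a barrier that comes to 37.1 kcal/mol above the separated molecules, in free energy (low modes after Grimme, 1 atm) at ωB97M-V/def2-TZVP//B3LYP-D3(BJ)/def2-SVP in the gas phase. For dissolved species the standard state is a fixed concentration, unit molarity, where a gas is referred to a fixed pressure. On that footing the harmonic treatment shows a barrier that comes to 34.0 kcal/mol above the separated molecules, in free energy (harmonic, 1 M) at ωB97M-V/def2-TZVP//B3LYP-D3(BJ)/def2-SVP in the gas phase. The low-mode treatment then shows a barrier that comes to 35.2 kcal/mol above the separated molecules, in free energy (low modes after Grimme, 1 M) at ωB97M-V/def2-TZVP//B3LYP-D3(BJ)/def2-SVP in the gas phase.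

What do other levels make of the same structures? One set of structures, the saddle point and the minima on both sides as optimised at B3LYP-D3(BJ)/def2-SVP, gives a barrier in electronic energy above the separated molecules in the gas phase of 15.8 kcal/mol at B3LYP-D3(BJ)/def2-SVP, 12.8 kcal/mol at B3LYP-D3(BJ)/6-31G(d), 18.9 kcal/mol at M06-2X/6-31G(d), 25.1 kcal/mol at M06-2X/def2-TZVP and 22.6 kcal/mol at ωB97M-V/def2-TZVP. Set against the level of the geometries, in electronic energy in the gas phase, the change from B3LYP-D3(BJ)/def2-SVP to B3LYP-D3(BJ)/6-31G(d)//B3LYP-D3(BJ)/def2-SVP lowers the barrier, counted from the separated molecules, by 3.0 kcal/mol. Two further comparisons start from that same reference. The first is this: in electronic energy in the gas phase, the change from B3LYP-D3(BJ)/def2-SVP to M06-2X/6-31G(d)//B3LYP-D3(BJ)/def2-SVP raises the barrier, counted from the separated molecules, by 3.1 kcal/mol. Likewise, in electronic energy in the gas phase, the change from B3LYP-D3(BJ)/def2-SVP to M06-2X/def2-TZVP//B3LYP-D3(BJ)/def2-SVP raises the barrier, counted from the separated molecules, by 9.3 kcal/mol.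

Where does the step lead? The path shows a reaction energy that comes to -15.9 kcal/mol between the minima at the two ends of the path, in electronic energy at B3LYP-D3(BJ)/def2-SVP in the gas phase. The step has a reaction energy that comes to -22.3 kcal/mol between the minima at the two ends of the path, in electronic energy at ωB97M-V/def2-TZVP//B3LYP-D3(BJ)/def2-SVP in the gas phase. The two sides show a reaction energy that comes to -28.4 kcal/mol between the separate, relaxed molecules of the two sides, in electronic energy at ωB97M-V/def2-TZVP//B3LYP-D3(BJ)/def2-SVP in the gas phase. The blind forecast of -30.0 kcal/mol for the reaction energy in electronic energy between the separate, relaxed molecules of the two sides at ωB97M-V/def2-TZVP//B3LYP-D3(BJ)/def2-SVP in the gas phase came out 1.6 kcal/mol too low, which counts as a hit.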